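Question: for the ring closure `C=CC[N+:2](=[CH2:7])[O-:8].CC(=O)N[CH:1]=[CH2:5]>>C=CC[N:2]1[CH2:7][C@H:1](NC(C)=O)[CH2:5][O:8]1`, how far does the computed barrier depend on the level at which the energy is evaluated?

Answer. Begin with the groups around the reacting atoms. In `C=CC[N+:2](=[CH2:7])[O-:8]` the nitrogen N2 carries a formal positive charge, an allyl group, the methylene carbon C7 through a double bond, and the negatively charged oxygen O8. In `CC(=O)N[CH:1]=[CH2:5]` the alkene carbon C1 bears the nitrogen of an acetamide group, while C5 is an unsubstituted methylene end. The product `C=CC[N:2]1[CH2:7][C@H:1](NC(C)=O)[CH2:5][O:8]1` holds a five-membered ring made of N2, C7, C1, C5 and O8. Two bonds form: C7-C1 is a new bond and O8-C5 is a new bond. In the same step C7-N2 drops to a single bond and C1-C5 drops to a single bond. The allyl double bond and the amide carbonyl are drawn unchanged on both sides. The saddle point has the endo shape.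

The saddle point and the minima on both sides were optimised at B3LYP-D3(BJ)/def2-SVP in the gas phase; every other level is a single point on those structures. As to the convention, energies are given in electronic energy at B3LYP-D3(BJ)/def2-SVP in the gas phase, unless something else is named, and a barrier is counted from the separated molecules.

What does leaving the geometry's own level do to the barrier? Take the levels by name, starting with the same basis set. In electronic energy in the gas phase, the change from B3LYP-D3(BJ)/def2-SVP to B3LYP/def2-SVP//B3LYP-D3(BJ)/def2-SVP raises the barrier, counted from the separated molecules, by 10.2 kcal/mol. With the other basis set, in electronic energy in the gas phase, the change from B3LYP-D3(BJ)/def2-SVP to B3LYP-D3(BJ)/6-31G(d)//B3LYP-D3(BJ)/def2-SVP moves the barrier, counted from the separated molecules, by 0.9 kcal/mol, which counts as about the same.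

Next come the two levels built on another functional. In electronic energy in the gas phase, the change from B3LYP-D3(BJ)/def2-SVP to M06-2X/6-31G(d)//B3LYP-D3(BJ)/def2-SVP raises the barrier, counted from the separated molecules, by 1.5 kcal/mol. In electronic energy in the gas phase, the change from B3LYP-D3(BJ)/def2-SVP to M06-2X/6-311+G(d,p)//B3LYP-D3(BJ)/def2-SVP raises the barrier, counted from the separated molecules, by 4.6 kcal/mol.

One level remains. In electronic energy in the gas phase, the change from B3LYP-D3(BJ)/def2-SVP to PBE0-D3(BJ)/def2-TZVP//B3LYP-D3(BJ)/def2-SVP raises the barrier, counted from the separated molecules, by 3.1 kcal/mol.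

How high, then, is the barrier at each of them? For this cycloaddition, the barrier in electronic energy above the separated molecules in the gas phase, always with the saddle point and the minima on both sides as optimised at B3LYP-D3(BJ)/def2-SVP, comes to 10.7 kcal/mol at B3LYP-D3(BJ)/def2-SVP, 20.8 kcal/mol at B3LYP/def2-SVP, 9.8 kcal/mol at B3LYP-D3(BJ)/6-31G(d), 15.2 kcal/mol at M06-2X/6-311+G(d,p), 12.2 kcal/mol at M06-2X/6-31G(d) and 13.8 kcal/mol at PBE0-D3(BJ)/def2-TZVP.

And how does the product stand against the two reactants? The geometry's own level yields a -26.3 kcal/mol reaction energy in electronic energy between the separate, relaxed molecules of the two sides at B3LYP-D3(BJ)/def2-SVP in the gas phase. The single point that keeps the basis set comes to a -18.2 kcal/mol reaction energy in electronic energy between the separate, relaxed molecules of the two sides at B3LYP/def2-SVP//B3LYP-D3(BJ)/def2-SVP in the gas phase. The other basis set leads to a -29.2 kcal/mol reaction energy in electronic energy between the separate, relaxed molecules of the two sides at B3LYP-D3(BJ)/6-31G(d)//B3LYP-D3(BJ)/def2-SVP in the gas phase. Then follow a -36.2 kcal/mol reaction energy in electronic energy between the separate, relaxed molecules of the two sides at M06-2X/6-31G(d)//B3LYP-D3(BJ)/def2-SVP in the gas phase and a -30.2 kcal/mol reaction energy in electronic energy between the separate, relaxed molecules of the two sides at M06-2X/6-311+G(d,p)//B3LYP-D3(BJ)/def2-SVP in the gas phase. The closing entry is a -28.6 kcal/mol reaction energy in electronic energy between the separate, relaxed molecules of the two sides at PBE0-D3(BJ)/def2-TZVP//B3LYP-D3(BJ)/def2-SVP in the gas phase.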